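Start at the reactant end, with every bond as drawn. The starting material is `N/C(O)=C\CC=O`, and with labels on the reacting atoms it reads `N/[C:3](O)=[CH:2]\C[CH:9]=O`. C3 carries an amino group and a hydroxyl group and is double-bonded to C2. C2 is joined through a methylene group to C9, the aldehyde carbon, and H9 is the aldehyde hydrogen on C9. The product is `N[C@@H](O)[C@H]1CC1=O`, with labels `N[C@@H:3](O)[C@H:2]1C[C:9]1=O`. In it C2, the methylene carbon and C9 make a three-membered ring, C9 still carries its carbonyl oxygen, and the former H9 now sits on C3.

Reading the two drawings against each other gives the list of changes. C9-C2 forms, and this is the bond that makes the small ring. C9-H9 breaks. C3-H9 forms. C3-C2 drops to a single bond. The four reacting atoms, H9, C9, C2 and C3, make up a ring of four atoms at the transition state.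

That leaves several things open. Does the hydrogen move while the ring bond is being made, or do these events come one after the other? Where on the path does the transition state lie? And how high is the climb?

Two conventions are needed to follow the path. On the bonds, by bond order is meant the Wiberg bond order in the IAO basis, by charge the IAO charge. On the energies, unless something else is named, an energy here is an electronic energy at B3LYP-D3(BJ)/def2-SVP in the gas phase, and a barrier is counted from the minimum at the reactant end of the path.

The place to look near the start of the stretch is the gap between C9 and C2, and alongside it the distance from H9 to C3. The calculation finds that at 2% of the stretch of the path in which the bonds change the electronic energy at B3LYP-D3(BJ)/def2-SVP in the gas phase is 21.0 kcal/mol above the minimum at the reactant end of the path, with C3-H9 at 2.48 Å (bond order 0.00), C9-C2 at 2.08 Å (0.17), C9-H9 at 1.13 Å (0.89).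

How do the ring bond and the hydrogen transfer line up as the path goes on? As for the carbon-carbon bond and the bond that holds the hydrogen on the aldehyde carbon, along the path C9-H9 lags behind C9-C2. For the bond that receives the hydrogen, along the path C3-H9 lags behind C9-C2. What about the two bonds to the hydrogen itself? In the computed path along the path C9-H9 and C3-H9 change together.

Where is the top? On this path the transition state comes at 70% of the stretch of the path in which the bonds change. What does it cost to get there? The computed profile has a 67.8 kcal/mol barrier in electronic energy above the minimum at the reactant end of the path at B3LYP-D3(BJ)/def2-SVP in the gas phase. A second energy on the same geometries comes out as a 69.7 kcal/mol barrier in electronic energy above the minimum at the reactant end of the path at ωB97M-V/def2-TZVP//B3LYP-D3(BJ)/def2-SVP in the gas phase.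

Beyond the top, what remains to check is where H9 stands between its two carbons and what the ring bond looks like near the product end. There, at 96% of the stretch of the path in which the bonds change the electronic energy at B3LYP-D3(BJ)/def2-SVP in the gas phase is 47.9 kcal/mol above the minimum at the reactant end of the path, with C3-H9 at 1.14 Å (bond order 0.85), C9-C2 at 1.51 Å (0.89), C9-H9 at 1.90 Å (0.05).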